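In the labelled reaction `Fc1cccc([C@@H:9]2[CH:8]=[CH:6][CH2:1]2)c1>>Fc1cccc(/[CH:9]=[CH:8]/[CH:6]=[CH2:1])c1`, the one bond that has to be broken is C9-C1, and no bond has to be made between atoms that are not already joined. As drawn, from left to right, this step is an electrocyclic ring opening of a cyclobutene.

On the left stands `Fc1cccc([C@@H:9]2[CH:8]=[CH:6][CH2:1]2)c1`, a cyclobutene whose four ring atoms run in the order C9, C8, C6, C1 and back to C9. The double bond of that ring lies between C8 and C6. The three other ring bonds are drawn single. On the right stands `C=C/C=C/c1cccc(F)c1`, an open chain of the same four carbons, drawn as a conjugated diene with an aryl group at one end and a methylene end at the other.

Between these two drawings, C9-C1 breaks and the ring opens. C9-C8 rises to a double bond. C6-C1 rises to a double bond. C8-C6 drops to a single bond. No pair of atoms that stands apart in the reactant is joined in the product, so the sheer count of links among the four carbons goes from four to three, and the count of double bonds among them goes from one to two. All of this happens in the same step, as drawn. No hydrogen changes its carbon, and neither structure carries a formal charge.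

The groups at the reacting atoms differ from end to end. C9 bears one hydrogen and a meta-fluorophenyl group, and it is a stereocentre in the reactant as drawn. In the product, C9 is a doubly bonded carbon with its aryl group still attached, and the aryl group and C6 are drawn trans across C9-C8. C8 and C6 each bear one hydrogen on both sides of the reaction. C1 is a methylene carbon in the ring and the methylene end of the diene. The fluorine sits on the benzene ring, meta to the carbon joined to C9, and so stands on none of the four reacting carbons. That benzene ring takes no part in the bond changes as drawn.

How far a bond has come means the share that it has made of its change in Wiberg bond order between the path's two ends; energies are electronic, at B3LYP-D3(BJ)/def2-SVP, in the gas phase, counted from the minimum at the reactant end of the path. The barrier comes to 27.6 kcal/mol, the reaction energy to -13.4 kcal/mol. At the saddle point C9-C1 measures 2.15 Å (bond order 0.57). The 210 steps of its class, computed alike, have a median of 45% for how far the breaking bond has come at the saddle point, and eight of ten lie between 41% and 49%; here it is 45%: this step lies inside that span. Of these steps the half with a reaction energy of -9.5 kcal/mol or under has its saddle points at a median of 46%, the other half at 43%: 3 points apart, the more downhill half the further along, but step by step no tie bears it out (a correlation of +0.08 between reaction energy and progress): in this class the two halves do not part clearly; this step is of the more downhill half. Beside two other classes computed alike, from the most downhill on, each with its median reaction energy and the median of how far the bonds have come at its saddle points: a 1,3-dipolar cycloaddition of a diazo compound to an alkyne, 233 steps: -44.0 kcal/mol, 27%; a transfer of two hydrogens from formic acid to a carbonyl group, drawn as one step, 66 steps: -17.7 kcal/mol, 42%; this step's class, 210 steps: -9.5 kcal/mol, 45%. On a next step of this step's class allow for 4 points to either side of the class's median: eight of ten or more of its steps lie within that.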